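Bonds to make and break in `COC(=O)C[N+:9](=[CH2:2])[O-:3].CCOC[C:5]#[CH:8]>>CCOC[C:5]1=[CH:8][O:3][N:9](CC(=O)OC)[CH2:2]1`: C2-C5 and O3-C8 are the two new bonds, and nothing drawn breaks outright. C2-N9 drops to a single bond. C5-C8 is drawn triple on the left and double on the right.

Reading the left side: `[CH2:2]=[N+:9]([O-:3])CC(=O)OC` has the methylene end C2 double-bonded to N9, which bears the positive charge, with the negative charge on O3 and a side chain ending in the methyl ester on N9. In `[CH:8]#[C:5]COCC`, C8 carries one hydrogen and C5 carries the ethoxymethyl group. On the right, `CCOC[C:5]1=[CH:8][O:3][N:9](CC(=O)OC)[CH2:2]1` is a five-membered ring running C2, C5, C8, O3, N9, with the ethoxymethyl group on C5 and the ester side chain on N9.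

As drawn, from left to right, this step is a 1,3-dipolar cycloaddition of a nitrone to an alkyne.

The saddle point, with the reacting atoms in a ring of five atoms, and the minima on both sides were optimised at B3LYP-D3(BJ)/def2-SVP in gas phase. Every other level here is a single point on those geometries. How high is the barrier at the geometry's own level? What does each single point give for this same saddle point? And how far does each one stand from the geometry's own level?

Here the level is B3LYP-D3(BJ)/def2-SVP in the gas phase, energies are told in electronic energy and a barrier is measured from the separated molecules, save where something else is named. For the saddle point itself, the calculation has a barrier that comes to 3.5 kcal/mol above the separated molecules, in electronic energy at B3LYP-D3(BJ)/def2-SVP in the gas phase. Taking the single points one after another, there is a barrier that comes to 13.3 kcal/mol above the separated molecules, in electronic energy at B3LYP/6-31G(d)//B3LYP-D3(BJ)/def2-SVP in the gas phase. The next single point has a barrier that comes to 7.8 kcal/mol above the separated molecules, in electronic energy at PBE0-D3(BJ)/def2-TZVP//B3LYP-D3(BJ)/def2-SVP in the gas phase. Then comes a barrier that comes to 8.8 kcal/mol above the separated molecules, in electronic energy at M06-2X/6-311+G(d,p)//B3LYP-D3(BJ)/def2-SVP in the gas phase. Last in the row stands a barrier that comes to 6.7 kcal/mol above the separated molecules, in electronic energy at ωB97X-D/def2-SVP//B3LYP-D3(BJ)/def2-SVP in the gas phase.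

Now the reaction energies, in the same order of levels. The geometry's own level opens with a reaction energy that comes to -55.2 kcal/mol between the separate, relaxed molecules of the two sides, in electronic energy at B3LYP-D3(BJ)/def2-SVP in the gas phase. The first single point has a reaction energy that comes to -48.9 kcal/mol between the separate, relaxed molecules of the two sides, in electronic energy at B3LYP/6-31G(d)//B3LYP-D3(BJ)/def2-SVP in the gas phase. Next stands a reaction energy that comes to -54.7 kcal/mol between the separate, relaxed molecules of the two sides, in electronic energy at PBE0-D3(BJ)/def2-TZVP//B3LYP-D3(BJ)/def2-SVP in the gas phase. After it comes a reaction energy that comes to -52.3 kcal/mol between the separate, relaxed molecules of the two sides, in electronic energy at M06-2X/6-311+G(d,p)//B3LYP-D3(BJ)/def2-SVP in the gas phase. The row closes with a reaction energy that comes to -59.5 kcal/mol between the separate, relaxed molecules of the two sides, in electronic energy at ωB97X-D/def2-SVP//B3LYP-D3(BJ)/def2-SVP in the gas phase.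

Back to the saddle point, for the shifts against the geometry's own level, one single point at a time. Starting the row again, going from B3LYP-D3(BJ)/def2-SVP to B3LYP/6-31G(d)//B3LYP-D3(BJ)/def2-SVP, in electronic energy in the gas phase, raises the barrier, counted from the separated molecules, by 9.8 kcal/mol. Next in the same order, going from B3LYP-D3(BJ)/def2-SVP to PBE0-D3(BJ)/def2-TZVP//B3LYP-D3(BJ)/def2-SVP, in electronic energy in the gas phase, raises the barrier, counted from the separated molecules, by 4.3 kcal/mol. For the third single point, going from B3LYP-D3(BJ)/def2-SVP to M06-2X/6-311+G(d,p)//B3LYP-D3(BJ)/def2-SVP, in electronic energy in the gas phase, raises the barrier, counted from the separated molecules, by 5.3 kcal/mol. And for the last of the four, going from B3LYP-D3(BJ)/def2-SVP to ωB97X-D/def2-SVP//B3LYP-D3(BJ)/def2-SVP, in electronic energy in the gas phase, raises the barrier, counted from the separated molecules, by 3.2 kcal/mol.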